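The ethoxycarbonyl member is `CCOC(=O)[C:5]1=[N:6][C@@H:8](C)[CH2:1]1>>CCOC(=O)[C:5](/[N:6]=[CH:8]\C)=[CH2:1]`, the pentafluorophenyl member `C[C@@H:8]1[CH2:1][C:5](c2c(F)c(F)c(F)c(F)c2F)=[N:6]1>>C/[CH:8]=[N:6]\[C:5](c1c(F)c(F)c(F)c(F)c1F)=[CH2:1]`.

The pair shown is made of two reactions of a single class: from left to right as drawn, a four-electron ring opening of a 1-azetine each time.

What stays the same in both reactions is the set of four atoms that carry the change: C1, C5, N6 and C8. On each left-hand side they form a four-membered ring. There C1 is a methylene carbon joined to C5 and C8, C5 and N6 share a double bond, and C8, a stereocentre bearing a methyl group, is joined to N6. On each right-hand side the four atoms form an open chain in the order C1, C5, N6, C8, and its two ends are unbonded.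

The bond changes between the two sides are the same for both members. C1-C8 breaks. C1-C5 rises to a double bond, N6-C8 rises to a double bond, and C5-N6 drops to a single bond. The stereocentre at C8 is gone from the right-hand side.

One group is changed from one member to the other. The ethoxycarbonyl member has an ethoxycarbonyl group, joined to C5 through its carbonyl carbon; the pentafluorophenyl member has a pentafluorophenyl ring, joined to C5 through a ring carbon. On both sides of each reaction the group stands on C5, an atom of C1-C5 and of C5-N6. C5 is next to C1, an atom of the broken bond C1-C8, and next to N6, which is joined to C8.

Both reaction energies are defined alike: the difference between the reactant and the product, each at its lowest located minimum, with the left-hand side subtracted; the same structures, those optimised in the gas phase, are used in both media; reaction energies are ranked with their signs, the more negative being the lower, and not ranked at 1.0 kcal/mol or less apart; the reaction energies compared are electronic ones, from the single level B3LYP-D3(BJ)/def2-SVP.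

In the gas phase the reaction energy of the ethoxycarbonyl member is -8.4 kcal/mol and that of the pentafluorophenyl member -3.4 kcal/mol: a difference of 5.0 kcal/mol, and the ethoxycarbonyl member lies lower.

The ethoxycarbonyl member's reaction energy in a conductor-like polarizable continuum model of acetonitrile amounts to -7.2 kcal/mol, the pentafluorophenyl member's to -2.6 kcal/mol: the ethoxycarbonyl member is lower in reaction energy by 4.6 kcal/mol.

The pentafluorophenyl member's reaction energy less the ethoxycarbonyl member's equals the energy of an exchange on paper, in which the pentafluorophenyl member's reaction runs forwards and the ethoxycarbonyl member's backwards.

The step from the gas phase to the conductor-like model of acetonitrile changes the reaction energy of the ethoxycarbonyl member by +1.2 kcal/mol and that of the pentafluorophenyl member by +0.8 kcal/mol; that takes the difference from +5.0 kcal/mol to +4.6 kcal/mol: a change of 0.4 kcal/mol.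

Within the class (313 counted pairs from 264 reactions), the median shift of a reaction energy is 0.9 kcal/mol in size, the median change of a difference 0.4 kcal/mol; eight in ten differences change by 0.8 kcal/mol or less; for the 232 pairs that can be ranked in the gas phase, the ranking in the conductor-like model of acetonitrile is the same in 218, reversed in none and too close to call in 14; this pair was itself counted.

In the case of one more pair from this class, no correction is applied: the difference in the gas phase is taken over in the conductor-like model of acetonitrile, and eight times out of ten that misses by 0.8 kcal/mol or less; the ranking is kept in 218 of 232 ranked pairs; single reaction energies are shifted at least twice as much, 0.9 kcal/mol against 0.4 kcal/mol in the median; whether the continuum model is right in itself, these counts do not say.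

In this pair the difference changes by 0.4 kcal/mol, within the rule's 0.8 kcal/mol; and the ethoxycarbonyl member keeps the lower reaction energy from the gas phase to the conductor-like model of acetonitrile.

How often such an estimate holds was counted on some computed cases of the class; for further cases it may hold less often.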